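The groups on and next to the reacting atoms can be read straight off the drawing: `C/C(C(F)F)=[C:6]1/[CH2:5][C:4](=O)[O:8]1>>CC(C(F)F)=[C:6]=[CH2:5].O=[C:4]=[O:8]`. As drawn, from left to right, this step is a loss of carbon dioxide from a 4-alkylidene beta-lactone to an allene. The reactant holds a four-membered ring of three carbons and one oxygen. C6 is the ring carbon that carries the exocyclic double bond, and the other end of that double bond bears a methyl group and a difluoromethyl group. C5, next to C6, is a ring methylene with two hydrogens. C4 is the carbonyl carbon of the ring, with its own doubly bonded oxygen, and O8 is the ring oxygen, bonded to C4 and to C6. On the product side stand two separate molecules. One is the allene, whose central carbon is C6, with C5 as its methylene end and the carbon bearing the methyl and difluoromethyl groups at the other end. The other is carbon dioxide, whose carbon is C4 and one of whose two oxygens is O8. Two bonds of the ring break: C5-C4 and O8-C6. C5-C6 rises to a double bond, and C4-O8 rises to a double bond. The products hold no bond between atoms that were unbonded in the reactant. A reaction energy is the difference between the separate, relaxed molecules of the two sides; electronic energies in the gas phase are used throughout; the geometries come from B3LYP-D3(BJ)/def2-SVP and stay the same at both levels. From M06-2X/def2-TZVP to ωB97M-V/def2-TZVP this step's reaction energy goes from -0.2 kcal/mol to 1.0 kcal/mol, a shift of +1.2 kcal/mol; so the reaction energy changes sign with the level. For this class (60 counted steps), the shift has a median of +1.5 kcal/mol, eight of ten from +1.3 kcal/mol to +2.1 kcal/mol; this step, one of those counted, lies under that span. For a further step of this class, the class's rule gives its reaction energy at ωB97M-V/def2-TZVP as the one at M06-2X/def2-TZVP plus 1.5 kcal/mol, usually to within 0.6 kcal/mol (how far the span above reaches from its median); such a margin covers the move from one level to the other and says nothing of the error left at the second. This step by the rule: -0.2 kcal/mol plus 1.5 kcal/mol comes to 1.3 kcal/mol; the value computed at ωB97M-V/def2-TZVP is 1.0 kcal/mol; 0.3 kcal/mol apart, inside the margin; a step beyond the span's end nearer the median can still lie inside the margin, which is the span's longer side.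

How often such an estimate holds was counted on some computed cases of the class; for further cases it may hold less often.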